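`N[CH:9]=[O:1].C[CH:2](O)[OH:5]`

Question: what happens to the double hydrogen transfer from `CC(O)O` to a carbonyl partner when the group on C9 is changed from methyl to amino?

Read the structures as drawn. In the amino member, `N[CH:9]=[O:1].C[CH:2](O)[OH:5]>>N[CH2:9][OH:1].C[C:2](O)=[O:5]`, the carbonyl carbon C9 of `NC=O` bears an amino group and one hydrogen. In the methyl member, `C[CH:2](O)[OH:5].C[CH:9]=[O:1]>>C[C:2](O)=[O:5].C[CH2:9][OH:1]`, the same carbon of `C[CH:9]=[O:1]` bears a methyl group. The varied group stands directly on an atom that receives a new bond. The other partner in both members is `C[CH:2](O)[OH:5]`: C2 carries a methyl group, a hydroxyl group, the hydrogen H2 and the oxygen O5 with its hydrogen H5. In each member C9-H2 forms and the bond from O1 to H5 forms, while the bond from C2 to H2 breaks and the bond from O5 to H5 breaks. The reacting atoms C9, O1, H5, O5, C2 and H2 make up a ring of six atoms at the transition state.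

How high is each barrier? Where do the two hydrogens stand between their old and new partners? Where does each step end?

As a convention, barriers are counted from the complex of the two partners; unless something else is named they are given in electronic energy, in the gas phase, at ωB97M-V/def2-TZVP//B3LYP-D3(BJ)/def2-SVP. The calculation gives the effect of the change directly: from the methyl member to the amino member the barrier in electronic energy above the complex of the two partners at ωB97M-V/def2-TZVP//B3LYP-D3(BJ)/def2-SVP in the gas phase goes up by 18.2 kcal/mol, from 29.2 kcal/mol to 47.4 kcal/mol.

Now the transition states. The group stands on C9. The bond to ask about at the outset is the one that C9 receives, and the calculation finds that C9-H2 at the transition state of the methyl member, 1.36 Å, and that bond at the transition state of the amino member, 1.38 Å, are about the same. On the other side of the same hydrogen, C2-H2 at the transition state of the methyl member, 1.33 Å, and H2-C2 at the transition state of the amino member, 1.34 Å, are about the same. Next to C9 sits O1, which takes up H5, and here O1-H5 at the transition state of the amino member, 1.14 Å, is shorter than H5-O1 at the transition state of the methyl member, 1.27 Å. For the bond that releases this hydrogen, H5-O5 at the transition state of the amino member, 1.26 Å, is longer than O5-H5 at the transition state of the methyl member, 1.13 Å.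

How far have the bonds come? For what comes next, bond orders are Wiberg bond orders in the IAO basis and charges are IAO charges, at B3LYP-D3(BJ)/def2-SVP. Within the methyl member the calculation finds that at the transition state of the methyl member, C2-H2 and C9-H2 are about equally far along, and at the transition state of the methyl member, H5-O1 and O5-H5 are about equally far along. On the position along the path, the transition state is central in both members.

What charge sits on the reacting atoms? At the carbon that bears the varied group, the charge on C9 at the transition state of the methyl member, 0.16 e, is more negative than that at the transition state of the amino member, 0.23 e. At its oxygen neighbour, the charge on O1 at the transition state of the methyl member, -0.50 e, and that at the transition state of the amino member, -0.50 e, are about the same. For the oxygen of the other partner, the charge on O5 at the transition state of the amino member, -0.53 e, is more negative than that at the transition state of the methyl member, -0.50 e.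

Where does each step end? The calculation finds that the reaction energy in electronic energy between the minima at the two ends of the path at ωB97M-V/def2-TZVP//B3LYP-D3(BJ)/def2-SVP in the gas phase for the methyl member, -22.8 kcal/mol, is lower than that for the amino member, 0.0 kcal/mol.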